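How high is the barrier when the radical carbon of the substrate bonds to the methyl acrylate?

The reaction as drawn is `c1cc(Cn2c(C[C@]([CH2:6])(CC)C)nc3ccccc23)ccc1Cl.C(OC)([CH:2]=[CH2:4])=O>>n1c(C[C@]([CH2:6][CH2:4][CH:2]C(=O)OC)(CC)C)n(Cc2ccc(cc2)Cl)c2ccccc12`.

As drawn, the step is an attack of a carbon radical on an alkene bearing an acceptor group.

Which bonds have to change? One bond forms, C6-C4, and none breaks. It joins the radical methylene carbon C6 of the substrate to the methylene end C4 of the alkene. C4-C2 is the double bond of the methyl acrylate, and it becomes single in the product.

What sits on and next to the reacting atoms? C6 is bonded to a carbon with four carbon neighbours: C6 itself, a methyl group, an ethyl group and a methylene group. That methylene group carries a benzimidazole ring system, and a ring nitrogen there bears a para-chlorobenzyl group. On the alkene, C4 carries two hydrogens and C2 carries one hydrogen and the ester group. In the product, C2 is the radical carbon, next to the ester group.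

How far apart do the two carbons stand at the transition state? The optimised structures show a C6-C4 distance of 2.30 Å in the transition structure and C6-C4 at 1.54 Å at the path's product end.

What happens to the alkene bond across the three structures? Here the calculation gives a C4-C2 length of 1.32 Å at the reactant end of the path, C4-C2 at 1.35 Å at the transition state and C4-C2 at 1.48 Å in the path's last minimum.

Now the energies, for which the scale is gas-phase free energy (low modes after Grimme, 298 K, 1 atm), from the complex of both partners.

The origin of the energies and structures is OrbMol v2 (a neural network potential).

So how high is it? This step has a barrier of 9.7 kcal/mol. The barrier counts from a single arrangement and conformer of the partners, and a lower one may exist.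

And where does the step finish? The computed figure is a -21.2 kcal/mol reaction energy, between the two end minima. The potential imitates ωB97M-V with def2-TZVPD.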